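Frontier orbitals open these notes on `C[C:8](C#N)=[N+:1]=[N-:7].CCS(=O)(=O)[C:3]#[N:5]>>CCS(=O)(=O)[C:3]1=[N:5][N:7]=[N:1][C@@:8]1(C)C#N`. Partner A is `C[C:8](C#N)=[N+:1]=[N-:7]`, which bears N1, N7 and C8, and partner B is `CCS(=O)(=O)[C:3]#[N:5]`, which bears C3 and N5. Partner A has the HOMO of partner A at -6.7 eV at B3LYP-D3(BJ)/def2-SVP and the LUMO of partner A at -2.4 eV at B3LYP-D3(BJ)/def2-SVP. Partner B has the HOMO of partner B at -9.1 eV at B3LYP-D3(BJ)/def2-SVP and the LUMO of partner B at -1.2 eV at B3LYP-D3(BJ)/def2-SVP. Which pairing of filled and empty orbital has the narrower gap? The gap from the HOMO of partner B to the LUMO of partner A at B3LYP-D3(BJ)/def2-SVP, 6.7 eV, is larger than the gap from the HOMO of partner A to the LUMO of partner B at B3LYP-D3(BJ)/def2-SVP, 5.5 eV.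

As drawn, from left to right, this step is a 1,3-dipolar cycloaddition of a diazo compound to a cyano group.

Now the drawn structures. In partner A, C8 carries a methyl group and a cyano group and is joined to N1, which is joined to N7. In partner B, C3 carries the ethylsulfonyl group and is triple-bonded to N5. Two bonds form, C8-C3 and N7-N5, and these close a five-membered ring of C3, N5, N7, N1 and C8. C8-N1 drops to a single bond, and C3-N5 goes from triple to double as drawn. Open questions: how far has each new bond come at the saddle point, which one moves first, and does charge pass between the partners?

By bond order is meant the Wiberg bond order in the IAO basis, by charge the IAO charge, at B3LYP-D3(BJ)/def2-SVP. The optimised transition state has C8-C3 at 1.99 Å and N7-N5 at 2.35 Å at the transition state, and its reacting atoms form a ring of five atoms. C8-C3 stands at 45% of its change in bond order, while N7-N5 stands at 24% of its change in bond order. Along the path C8-C3 changes before N7-N5, and along the path the bonds change in one stage. This is an early transition state. As for charge, partner A has given up 0.24 e of charge at the transition state, and partner B has taken up 0.24 e of charge at the transition state.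

What does it cost to bend each partner into shape, and how high is the climb? The level is M06-2X/def2-TZVP//B3LYP-D3(BJ)/def2-SVP in the gas phase, the energies are given in free energy (harmonic, 1 atm) and a barrier is counted from the separated molecules, unless something else is named. The electronic distortion energy of partner A at B3LYP-D3(BJ)/def2-SVP in the gas phase, 20.3 kcal/mol, is larger than that of partner B, 9.5 kcal/mol. Opposite these costs stands an electronic interaction energy of -24.8 kcal/mol between the two distorted partners at the transition state at B3LYP-D3(BJ)/def2-SVP in the gas phase. The calculation puts the climb at a barrier of 27.7 kcal/mol at M06-2X/def2-TZVP//B3LYP-D3(BJ)/def2-SVP in the gas phase, in free energy (harmonic, 1 atm), above the separated molecules. Where does the step end? Its end point comes out with a reaction energy of 6.2 kcal/mol at M06-2X/def2-TZVP//B3LYP-D3(BJ)/def2-SVP in the gas phase, in free energy (harmonic, 1 atm), between the separate, relaxed molecules of the two sides.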